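I start at the reactant end of the path, with the structures in front of me: `[H]/N=[C:2](\N)[CH:5](C(N)/[CH:1]=[N:3]/[H])[CH3:4]>>[H]/N=[C:2](\N)[CH:1](C(N)[CH:5]=[CH2:4])[NH2:3]`. I read the left side atom by atom. C2 carries two nitrogens, one of them by a double bond, and C2 is joined to C5. C5 also holds C4, a methyl carbon, and H4 is one of the hydrogens on C4. From C5, one further carbon bearing an amino group leads to C1. C1 is double-bonded to N3, and N3 has one hydrogen.

Now the right side. C2 is joined to C1, and it still carries both of its nitrogens. N3 is an amino nitrogen with two hydrogens, one of them the former H4. C5 and C4 are a terminal double bond. The linking carbon keeps its bonds as drawn.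

So I write down the changes. C1-C2 forms. N3-H4 forms. C2-C5 breaks. C4-H4 breaks. C5-C4 rises to a double bond. C1-N3 drops to a single bond. That makes two bonds formed and two broken. The reacting atoms C1, C2, C5, C4, H4 and N3 form a ring of six atoms at the transition state.

Before I follow the path, I fix my terms. Barriers are counted from the minimum at the reactant end of the path; unless something else is named they are given in electronic energy, in the gas phase, at B3LYP-D3(BJ)/def2-SVP. Also, charges are IAO charges and bond orders are Wiberg bond orders in the IAO basis.

I look at C2 and its two carbon partners, C5 and C1, and at H4 with its two partners, C4 and N3. 23% into the stretch of the path in which the bonds change, the electronic energy at B3LYP-D3(BJ)/def2-SVP in the gas phase stands at 56.6 kcal/mol above the minimum at the reactant end of the path; C1-C2 is 2.18 Å long (bond order 0.11), N3-H4 is 2.01 Å long (0.05), C2-C5 is 1.97 Å long (0.73), C4-H4 is 1.10 Å long (0.89).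

I move on along the path. Where does the transition state lie? The transition state comes at 60% of the stretch of the path in which the bonds change. The four forming and breaking bonds have made 43% of their change in bond order at the transition state, on average: by that measure (under 40% early, over 60% late) it is central; where it lies on the way, in per cent of the stretch, is another measure.

How high is that saddle point? The calculation gives a barrier in electronic energy above the minimum at the reactant end of the path at B3LYP-D3(BJ)/def2-SVP in the gas phase that comes to 84.4 kcal/mol. Beside it stands a barrier in electronic energy above the minimum at the reactant end of the path at ωB97M-V/def2-TZVP//B3LYP-D3(BJ)/def2-SVP in the gas phase that comes to 90.9 kcal/mol.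

Next comes the sequence. Do the bonds change together or one after the other? Along the path C2-C5 changes before C4-H4, and along the path C1-C2 changes before N3-H4. The path has a single stage.

I take the carbon skeleton now, C2 with its two partners. C2-C5 is half changed at 47% of the stretch of the path in which the bonds change, and C1-C2 is half changed at 56% of that stretch.

Then H4 and its two partners. Along the path C4-H4 and N3-H4 change together. C4-H4 is half changed at 75% of the stretch of the path in which the bonds change, and N3-H4 is half changed at 76% of that stretch.

I check all four labels once more, with my eye on H4 and N3. 100% into the stretch of the path in which the bonds change, the electronic energy at B3LYP-D3(BJ)/def2-SVP in the gas phase stands at 32.0 kcal/mol above the minimum at the reactant end of the path; C1-C2 is 1.65 Å long (bond order 0.88), N3-H4 is 1.03 Å long (0.86), C2-C5 is 2.41 Å long (0.03), C4-H4 is 1.91 Å long (0.05). The point at 100% of that stretch is not the path's end: its energy stands 27.7 kcal/mol above the minimum at the product end of the path. The step comes out with a 4.3 kcal/mol reaction energy in electronic energy between the minima at the two ends of the path at B3LYP-D3(BJ)/def2-SVP in the gas phase.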